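We put the step on the board and look at it for a while: `C[C:5]([O:8][C@H:2](c1ccccc1Cl)[CH:1]=[CH2:3])=[CH2:9]>>C[C:5](=[O:8])[CH2:9][CH2:3]/[CH:1]=[CH:2]/c1ccccc1Cl`.

The forecaster pictured a cyclic transition state in which O8-C2 would break as C9-C3 formed.

As drawn, from left to right, this step is a Claisen-type [3,3]-sigmatropic rearrangement of an allyl vinyl or allyl aryl ether, sulfide or amine.

Let us read the drawing slowly before we go on. O8 sits between C5 and C2. C5 carries a methyl group and is double-bonded to C9, a methylene end. C2 carries the ortho-chlorophenyl ring and is joined to C1, and C1 is double-bonded to C3, the far end of the vinyl unit. Across the arrow, O8-C2 breaks and C9-C3 is the new bond. C5-O8 rises to a double bond, and C9-C5 drops to a single bond. C2-C1 rises to a double bond, and C1-C3 drops to a single bond. The new alkene stands next to the chlorinated ring.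

What would the substituents do to this passage? The forecaster reasoned that the ortho-chlorophenyl group should stabilise developing radical or cationic character at C2. The forecaster expected cleavage of O8-C2 to run ahead of formation of C9-C3 on that account. It reasoned that the methyl group on C5 should help the carbonyl form. It thought that this methyl group would also favour a somewhat loosened arrangement. The breaking bond was expected to be clearly the shorter of the two at the transition state. The forecaster expected both bonds to be roughly midway through their change. The forecaster judged that the position would be central. It reasoned that a boat passage should carry an energy penalty against a chair. The forecaster expected the aryl and methyl groups to bring the barrier down somewhat. It concluded that the boat penalty would add that back and more.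

Now we turn to the calculation and take the geometry of the saddle point, beginning with the new bond. The path ends with C9-C3 measuring 1.53 Å at the product end of the path, and the saddle point shows C9-C3 measuring 2.59 Å at the transition state. The forecast of 2.25 Å for C9-C3 proved 0.34 Å too short.

Over to the bond that breaks, where the path opens with O8-C2 measuring 1.42 Å at the reactant end of the path and the optimised saddle point has O8-C2 measuring 1.98 Å at the transition state. The forecast of 2.05 Å for O8-C2 proved 0.07 Å too long, which counts as a hit.

We want a common scale for these two bonds, and by bond order is meant the Wiberg bond order in the IAO basis, by charge the IAO charge, at B3LYP-D3(BJ)/def2-SVP. Across the ring the calculation carries a C9-C3 bond order of 0.22 at the transition state and an O8-C2 bond order of 0.38. C9-C3 stands at 22% of its change in bond order, and O8-C2 stands at 59% of its change in bond order. C9-C3 is thus less far along than the forecaster's guess of roughly midway. On average the two forming and breaking bonds stand at 40% of their change in bond order. The blind forecast that the transition state would be central holds: the transition state is central.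

We stay with the ring for a moment and compare the two bonds directly. At the transition state, C9-C3 is less advanced than O8-C2, and the calculation assigns a synchronicity of 0.54 at the transition state. We follow the path from end to end. The path has a single stage, and along the path O8-C2 changes before C9-C3.

The remaining ring bonds belong on the board as well. Two of them come in with a C5-O8 bond order of 1.35 at the transition state and a C2-C1 bond order of 1.30. The other two stand with a C9-C5 bond order of 1.53 and a C1-C3 bond order of 1.63.

Next we write up the charges on three of the ring atoms, each beside its starting value. The oxygen has -0.34 e on O8 at the reactant end of the path and -0.45 e on O8 at the transition state. At one end of the new bond we read -0.41 e on C9 at the reactant end of the path and -0.34 e on C9 at the transition state. At its other end we read -0.28 e on C3 at the reactant end of the path and -0.22 e on C3 at the transition state.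

Let us leave the geometry and put energies on the board. Unless something else is named, an energy here is a free energy (low modes after Grimme, 1 atm) at ωB97X-D/def2-SVP on geometries from B3LYP-D3(BJ)/def2-SVP in the gas phase and a barrier is counted from the reactant at its lowest located minimum. For the step as a whole, the calculation yields a reaction energy of -23.4 kcal/mol at ωB97X-D/def2-SVP//B3LYP-D3(BJ)/def2-SVP in the gas phase, in free energy (low modes after Grimme, 1 atm), between the reactant and the product, each at its lowest located minimum.

The climb to the saddle point comes out as a 34.9 kcal/mol barrier at ωB97X-D/def2-SVP//B3LYP-D3(BJ)/def2-SVP in the gas phase, in free energy (low modes after Grimme, 1 atm), above the reactant at its lowest located minimum. The blind forecast of 33.0 kcal/mol for the barrier in free energy (low modes after Grimme, 1 atm) above the reactant at its lowest located minimum at ωB97X-D/def2-SVP//B3LYP-D3(BJ)/def2-SVP in the gas phase proved 1.9 kcal/mol too low, which counts as a hit.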